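Start at the reactant end of the path, with both molecules just as drawn: `C/[N+:1]([CH2-:2])=[CH:7]/c1ccc(F)cc1.CC(=O)[C:3]#[CH:6]>>CC(=O)[C:3]1=[CH:6][C@H:7](c2ccc(F)cc2)[N:1](C)[CH2:2]1`. The step drawn here, read from left to right, is a 1,3-dipolar cycloaddition of an azomethine ylide to an alkyne.

The left-hand molecule is built around N1, which carries the formal positive charge and three carbons: a methyl group, C2 and C7. C2 is a methylene end with the formal negative charge, joined to N1 by a single bond. C7 is joined to N1 by a double bond, and it carries one hydrogen and the fluorophenyl ring, with the fluorine para to C7. The other molecule is small: C3 and C6 are joined by a triple bond, C3 carries the acetyl group and C6 a hydrogen.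

Reading across the arrow, two bonds form, C7-C6 and C2-C3. C7-N1 drops to a single bond. C6-C3 is drawn triple on the left and double on the right, with the acetyl group still on C3. The new ring on the right has five atoms: N1, C2, C3, C6 and C7. The methyl group stays on N1, and C7 keeps its hydrogen and its fluorophenyl ring. What the drawing leaves open is how high the barrier stands and in what order the two new bonds change.

From here on, read every energy as electronic energy at B3LYP-D3(BJ)/def2-SVP in the gas phase unless the sentence names something else, and every barrier as measured from the complex of the two partners. As for the bonds, by bond order is meant the Wiberg bond order in the IAO basis. The atoms to look at are C7 and C6, then C2 and C3, the two pairs that end up bonded. In the calculation, at 1% of the stretch of the path in which the bonds change the electronic energy at B3LYP-D3(BJ)/def2-SVP in the gas phase is 1.5 kcal/mol above the complex of the two partners, with C7-C6 at 2.62 Å (bond order 0.11), C2-C3 at 2.83 Å (0.06).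

Where on the path does the transition state lie? The transition state comes at 18% of the stretch of the path in which the bonds change. How high does it stand? The climb comes out as a barrier above the complex of the two partners, in electronic energy at B3LYP-D3(BJ)/def2-SVP in the gas phase that comes to 3.0 kcal/mol. Right beside it stands a barrier above the complex of the two partners, in electronic energy at ωB97M-V/def2-TZVP//B3LYP-D3(BJ)/def2-SVP in the gas phase that comes to 3.1 kcal/mol. Is that transition state early or late? Early or late is judged here by the bond orders: on average the two forming bonds have come 18% of their way at the transition state (early under 40%, late over 60%), which makes it early; the place on the way, in per cent of the stretch, is a second measure.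

Do C7-C6 and C2-C3 change together, or one after the other? Along the path C7-C6 changes before C2-C3. C7-C6 reaches half of its change at 31% of the stretch of the path in which the bonds change, and C2-C3 reaches half of its change at 52% of that stretch. The path has a single stage.

Now look again at C2 and C3, the pair that closes the ring, and at C7 and C6. At 74% of the stretch of the path in which the bonds change the electronic energy at B3LYP-D3(BJ)/def2-SVP in the gas phase is 43.5 kcal/mol below the complex of the two partners, with C7-C6 at 1.57 Å (bond order 0.95), C2-C3 at 1.69 Å (0.85). The point at 74% of that stretch is not the path's end: its energy stands 31.4 kcal/mol above the minimum at the product end of the path. The calculation gives a reaction energy of -74.9 kcal/mol between the minima at the two ends of the path, in electronic energy at B3LYP-D3(BJ)/def2-SVP in the gas phase.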